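`C/[CH:1]=[S+:3]/[O-:8].C[C:7]#[C:4]c1ccoc1`

Exam question: how far along its path does the saddle point of this step lie, and where does that place the step among others of its class?

Five atoms make up the ring in which the bonds change at the saddle point, with C1, S3 and O8 coming from one partner and C7 and C4 from the other, in the reaction `C/[CH:1]=[S+:3]/[O-:8].C[C:7]#[C:4]c1ccoc1>>C[C@@H:1]1[S:3][O:8][C:7](C)=[C:4]1c1ccoc1`. As drawn, from left to right, this step is a 1,3-dipolar cycloaddition of a sulfine (a thiocarbonyl oxide) to an alkyne.

The sulfine is a short chain of three heavy reacting atoms. C1 is joined to S3 by a double bond, and S3 is joined to O8 by a single bond. S3 carries a formal positive charge and O8 a formal negative charge. Beyond S3, C1 bears a methyl group and one hydrogen, while S3 and O8 bear no further group. The alkyne offers C7 and C4, joined by a triple bond. C7 bears a methyl group. C4 bears a furan ring, attached through a ring carbon that is not itself bonded to the furan oxygen.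

Two new bonds are needed to reach the product. C1-C4 forms between the methyl-bearing end of the sulfine and the furan-bearing end of the alkyne. O8-C7 forms between the oxygen of the sulfine and the methyl-bearing end of the alkyne. No bond breaks outright. C1-S3 drops to a single bond, and C4-C7, triple in the alkyne, is drawn as a double bond in the product. S3-O8 is drawn as a single bond on both sides, and the product is drawn without formal charges.

The product ring runs C1, S3, O8, C7, C4 and back to C1. In it, C7 bears its methyl group and O8, and C4 bears the furan ring and C1. C1 now has four different neighbours, namely its methyl group, its hydrogen, S3 and C4, and it is drawn as a stereocentre. The furan ring stands on the ring carbon C4, next to C1 and C7, and it takes no part in the bond changes as drawn.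

At B3LYP-D3(BJ)/def2-SVP in the gas phase: electronic energies, counted from the complex of the two partners; a bond's progress is the share made of its change in Wiberg bond order between the path's two ends. This step's barrier is 20.9 kcal/mol and its reaction energy -52.0 kcal/mol. The saddle point in numbers: C1-C4 2.30 Å (bond order 0.31) and O8-C7 2.06 Å (bond order 0.33). On the mean the two forming bonds have come 31% of their way at the saddle point; the 405 steps of its class computed alike show a median of 30%, eight of ten between 28% and 31%: this step lies at the upper edge of that span. Of these steps the half with a reaction energy of -57.5 kcal/mol or under has its saddle points at a median of 29%, the other half at 30%: in this class the two halves do not part clearly; this step is of the less downhill half. Three classes computed alike, in the order of their median reaction energies, each with that median and with the median of how far the bonds have come at its saddle points: this step's own class, 405 steps: -57.5 kcal/mol, 30%; 2,117 steps of the kind a Claisen-type [3,3]-sigmatropic rearrangement of an allyl vinyl or allyl aryl ether, sulfide or amine: -16.3 kcal/mol, 44%; 90 steps of the kind a retro-Diels-Alder loss of an alkyne from a 7-oxanorbornadiene to a furan: +11.2 kcal/mol, 60%. The def2-SVP basis is too small for the bonds of oxidised sulfur. With the geometries unchanged, a better level, ωB97M-V/def2-TZVP, gives this step a barrier of 27.5 kcal/mol and a reaction energy of -44.6 kcal/mol. At ωB97M-V/def2-TZVP the median reaction energy for this step's class would be about -50 kcal/mol in place of -57.5 kcal/mol.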